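`O=[N+]([O-])c1ccc([C:9]#[N+:1][CH2-:5])cc1.c1coc([C:3]#[CH:2])c1`

Two bonds have to be made, C9-C3 and C5-C2, and the drawing breaks none: `O=[N+]([O-])c1ccc([C:9]#[N+:1][CH2-:5])cc1.c1coc([C:3]#[CH:2])c1>>O=[N+]([O-])c1ccc([C:9]2=[N:1][CH2:5][CH:2]=[C:3]2c2ccco2)cc1`. As drawn, from left to right, this step is a 1,3-dipolar cycloaddition of a nitrile ylide to an alkyne. The nitrile ylide, `O=[N+]([O-])c1ccc([C:9]#[N+:1][CH2-:5])cc1`, has C9, N1 and C5 in a chain. C9 carries a benzene ring with a nitro group para to it, and it is triple-bonded to N1. N1 bears a formal positive charge. C5, a methylene carbon bonded to N1, bears a formal negative charge. The alkyne, `c1coc([C:3]#[CH:2])c1`, has C3 and C2 as its two alkyne carbons. C2 carries one hydrogen, and C3 is bonded to the furan ring at the ring carbon next to the oxygen. The new bond C9-C3 joins the aryl end of the ylide to the alkyne carbon that bears the furan ring. The new bond C5-C2 joins the methylene end to the alkyne carbon that bears the hydrogen. The product, `O=[N+]([O-])c1ccc([C:9]2=[N:1][CH2:5][CH:2]=[C:3]2c2ccco2)cc1`, is a neutral molecule with a five-membered ring made of C9, N1, C5, C2 and C3. In that ring N1 is double-bonded to C9, and C5 stands between N1 and C2. C3-C2, a triple bond in the alkyne, is a double bond in the product. The nitrophenyl group on C9 and the furan ring on C3 stand on neighbouring ring atoms. One level serves throughout, B3LYP-D3(BJ)/def2-SVP, and the energies are electronic; nothing was optimised in a solvent model: the gas-phase geometries are kept, and the energy in such a model is computed on them as they are; barriers are heights above the separated molecules. This step's barrier is 2.1 kcal/mol in the gas phase and 3.8 kcal/mol in a conductor-like polarizable continuum model of acetonitrile, a shift of +1.7 kcal/mol with the change of medium. Among the steps counted for the class, 305 in all, the barrier shifts by a median of +1.8 kcal/mol, in eight of ten steps by +1.1 kcal/mol to +2.6 kcal/mol; this step, itself counted, lies within that span. For a further step that belongs to this class, add 1.8 kcal/mol to the value in the gas phase, and the result estimates that step's barrier in the conductor-like model of acetonitrile; that estimate has a margin of 0.8 kcal/mol, the span's greatest distance from the median; the margin takes up the spread of the shift: how near a continuum model comes to a real solvent is another matter. On the present step 2.1 kcal/mol plus 1.8 kcal/mol comes out at 3.9 kcal/mol; in the conductor-like model of acetonitrile the calculation finds 3.8 kcal/mol; the gap, 0.1 kcal/mol, lies inside the margin; the barrier in the gas phase, left as it is, lies 1.7 kcal/mol from the value computed in the conductor-like model of acetonitrile.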